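`CC(C)(C)O[C@H:4]1[CH:7]=[CH:2][S:8]1>>CC(C)(C)O/[CH:4]=[CH:7]/[CH:2]=[S:8]`

`Fc1ccc([C@H:4]2[CH:7]=[CH:2][S:8]2)cc1>>Fc1ccc(/[CH:4]=[CH:7]/[CH:2]=[S:8])cc1`

As drawn, from left to right, either reaction is a four-electron ring opening of a 2H-thiete.

One group separates these two structures: the tert-butoxy member has a tert-butoxy group on C4, joined through its oxygen, and the 4-fluorophenyl member has a 4-fluorophenyl group on C4, joined through a carbon of the benzene ring, with the fluorine on the opposite side of that ring. Each molecule is built on a four-membered ring of one sulfur and three carbons, with one carbon-carbon double bond in it. Going round, the ring runs from S8 to C2, on to C7, on to C4 and back to S8, and the double bond is C2-C7. C4 is the saturated ring carbon: it bears one hydrogen beside the group and is a stereocentre. In both reactions S8-C4 breaks, and no new bond forms between separate atoms. C2-C7 drops to a single bond, C7-C4 rises to a double bond, and S8-C2 rises to a double bond. The changed group sits directly on C4, an atom that loses its bond to sulfur. Each product is an open chain, with sulfur double-bonded to C2 at one end and the group on C4 at the other, drawn trans across the C7-C4 double bond.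

The geometries come from the gas phase for both media; the numbers compared are electronic energies at B3LYP-D3(BJ)/def2-SVP; which barrier is the lower is said only for gaps over 1.0 kcal/mol; either member's barrier starts from the reactant at its lowest located minimum. In the gas phase one finds a barrier of 6.4 kcal/mol for the tert-butoxy member and of 14.0 kcal/mol for the 4-fluorophenyl member; between the two lies a gap of 7.6 kcal/mol, the tert-butoxy member being the lower. In a conductor-like polarizable continuum model of toluene the calculation gives 5.2 kcal/mol for the tert-butoxy member and 13.1 kcal/mol for the 4-fluorophenyl member, a gap of 7.9 kcal/mol with the tert-butoxy member as the lower. Between the gas phase and the conductor-like model of toluene the two barriers move by -1.2 kcal/mol (the tert-butoxy member) and -0.9 kcal/mol (the 4-fluorophenyl member); the gap, the 4-fluorophenyl member's barrier less the tert-butoxy member's, goes from +7.6 kcal/mol to +7.9 kcal/mol: a move of 0.3 kcal/mol. Among 114 counted pairs that 91 reactions of the class form, barriers move by 0.6 kcal/mol in the median, gaps by 0.2 kcal/mol, each taken without its sign; in eight of ten pairs the gap moves by 0.5 kcal/mol at most; 72 of the pairs have a gap that is called in the gas phase: in the conductor-like model of toluene the order is kept in 69 of these, turned round in none and too close to call in 3; this pair is one of those counted. If a further pair of this class is in question, the gap in the gas phase carries over to the conductor-like model of toluene as it is, within 0.5 kcal/mol in eight cases of ten; the barriers themselves move at least twice as far: 0.6 kcal/mol in the median against 0.2 kcal/mol; the 0.5 kcal/mol comes from the spread of the gaps' moves and says nothing of the error of the continuum model. With 0.3 kcal/mol, the move of this pair's gap lies within the allowance of 0.5 kcal/mol; the order of the two holds, with the tert-butoxy member the lower in the gas phase as in the conductor-like model of toluene.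

How often such an estimate holds was counted on some computed cases of the class; for further cases it may hold less often.

With the geometries unchanged, a better level, ωB97M-V/def2-TZVP, gives gas-phase barriers of 11.5 kcal/mol for the tert-butoxy member and 21.6 kcal/mol for the 4-fluorophenyl member.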